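On seeing the structures, the forecaster thought of a cycloaddition in which a four-carbon unit adds across a ring double bond. The drawn molecules allow that reading. Partner A is `[CH2:5]=[CH:9][C:1](=[CH2:7])OC(C)=O`, which bears C1, C5, C7 and C9, and partner B is `O=C1[CH:6]=[CH:4]CO1`, which bears C4 and C6. In partner A the chain runs from C7 through C1 and C9 to C5, and C1 carries the acetoxy group. In partner B the atoms C4 and C6 share the double bond of a five-membered lactone ring, with C6 joined to the carbonyl carbon and C4 joined to the ring methylene group. The bonds C5-C6 and C7-C4 form. In the drawn product C9-C1 rises to a double bond, and each of C5-C9, C1-C7 and C6-C4 drops to a single bond. The reacting atoms form a ring of six atoms at the transition state, and the arrangement treated is the exo one.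

The forecaster reasoned that the acetoxy oxygen on C1 would push electron density into the four-carbon unit and gather it on the neighbouring end, C7. It reasoned that the lactone carbonyl would draw density out of the ring double bond and leave the carbon remote from it, C4, as the best acceptor site. The contact between C7 and C4 was therefore expected to be the stronger of the two, so its distance at the saddle point should be the shorter one. The contact between C5 and C6 was expected to be longer at that point. For the barrier, the forecaster judged that both partners would be only moderately activated, so the height should be that of an ordinary cycloaddition of this kind. Bond formation was expected to stand near its midpoint at the saddle point, so the forecaster pictured a central transition state.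

Geometry comes before energy. The optimised saddle point has a C5-C6 distance of 2.32 Å at the transition state. On this contact, the forecast of 2.38 Å for C5-C6 is 0.06 Å longer than the calculated value and counts as a hit. The other new contact is found with a C7-C4 distance of 2.18 Å. The forecast of 2.15 Å for C7-C4 is 0.03 Å shorter than the calculated value and counts as a hit. At the far end of the path the same two pairs of atoms show a C5-C6 distance of 1.53 Å at the product end of the path and a C7-C4 distance of 1.54 Å.

The question of height needs a convention: energies are given in electronic energy at ωB97M-V/def2-TZVP//B3LYP-D3(BJ)/def2-SVP in the gas phase, unless something else is named, and a barrier is counted from the separated molecules. At the level of the geometry itself the calculation gives a barrier of 12.0 kcal/mol in electronic energy above the separated molecules at B3LYP-D3(BJ)/def2-SVP in the gas phase. This number can be split into the cost of bending each molecule and what the bent molecules get back from each other. It takes 20.3 kcal/mol of electronic energy to distort partner A into its transition-state shape at B3LYP-D3(BJ)/def2-SVP in the gas phase. It takes 10.5 kcal/mol of electronic energy to distort partner B into its transition-state shape at B3LYP-D3(BJ)/def2-SVP in the gas phase. Against these stands an electronic interaction energy of -18.7 kcal/mol between the two distorted partners at the transition state at B3LYP-D3(BJ)/def2-SVP in the gas phase. The single-point energy on that geometry yields a barrier of 17.8 kcal/mol in electronic energy above the separated molecules at ωB97M-V/def2-TZVP//B3LYP-D3(BJ)/def2-SVP in the gas phase. Set against this height, the blind forecast of 22.5 kcal/mol for the barrier in electronic energy above the separated molecules at ωB97M-V/def2-TZVP//B3LYP-D3(BJ)/def2-SVP in the gas phase lies 4.7 kcal/mol over the calculated value. The ring closure as a whole comes with a reaction energy in electronic energy between the separate, relaxed molecules of the two sides at ωB97M-V/def2-TZVP//B3LYP-D3(BJ)/def2-SVP in the gas phase that comes to -46.5 kcal/mol.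

What remains is how far the bonding has come at the saddle point. For this purpose, by bond order is meant the Wiberg bond order in the IAO basis, by charge the IAO charge, at B3LYP-D3(BJ)/def2-SVP. Of the two new bonds, C5-C6 has covered 31% of the way to its product bond order at the transition state, and C7-C4 has covered 39% of the way to its product bond order. On average the two forming bonds stand at 35% of their change in bond order. Within partner A the saddle point carries a bond order of 1.33 for C9-C1, a bond order of 1.55 for C5-C9 and a bond order of 1.47 for C1-C7. The double bond of partner B is left with a bond order of 1.45 for C6-C4. As for the place of the saddle point on the path, the blind forecast that the transition state would be central does not hold: this is an early transition state.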